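The drawing, `CC(=O)c1cc[c:8](=[O:7])[nH:9]n1.[OH2:3]>>CC(=O)c1cc[c:8]([OH:7])[n:9]n1.[OH2:3]`, shows a six-membered ring in which C8 carries O7 by a double bond and its ring neighbour N9 carries H9. The other side of N9 holds a second ring nitrogen, whose carbon neighbour bears an acetyl group. Partner A is `CC(=O)c1cc[c:8](=[O:7])[nH:9]n1`, which bears H9, O7, C8 and N9, and partner B is `[OH2:3]`, which bears O3 and H3. The step drawn here, read from left to right, is a tautomerisation by a 1,3-proton shift over one relay molecule.

Two bonds must form, H9-O3 and O7-H3, and two must break, H9-N9 and O3-H3. C8-O7 drops to a single bond. H9 has to pass from N9 to O3 and H3 from O3 to O7, so O3 receives one hydrogen and gives up another. This leaves several questions open. Does H9 arrive at O3 before H3 has left it? Do the two transfers form separate events or one passage? Where between reactant and product does the saddle point lie, and how high is it?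

The optimised saddle point, which has a single imaginary frequency of 1057i cm-1, shows 1.12 Å for H9-O3 and 1.34 Å for O7-H3 and 1.43 Å for H9-N9 and 1.13 Å for O3-H3 at the transition state. How far has each bond come? For this measure, the bond orders are of Wiberg's kind, in the IAO basis and the charges are IAO charges, at B3LYP-D3(BJ)/ma-def2-SVP (with p functions on hydrogen). On the hydrogen H9, H9-O3 stands at 65% of its change in bond order at the transition state, while H9-N9 stands at 64% of its change in bond order. On the hydrogen H3, O7-H3 stands at 41% of its change in bond order, while O3-H3 stands at 40% of its change in bond order. Along the reaction coordinate the calculation pairs the bonds at each hydrogen: along the path H9-O3 and H9-N9 change together, and along the path O7-H3 and O3-H3 change together. For the passage as a whole, along the path the bonds change in one stage, and the transition state is central.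

Which partner gives up electrons on the way to this point? In the calculation, partner B has given up 0.13 e of charge at the transition state, and partner A has taken up 0.13 e of charge at the transition state. The frontier orbitals of the two partners speak to the same question: the gap from the HOMO of partner B to the LUMO of partner A at B3LYP-D3(BJ)/ma-def2-SVP (with p functions on hydrogen), 6.3 eV, is smaller than the gap from the HOMO of partner A to the LUMO of partner B at B3LYP-D3(BJ)/ma-def2-SVP (with p functions on hydrogen), 8.5 eV.

Now the energies. The setting, unless another is named: electronic energy, ωB97M-V/def2-TZVP//B3LYP-D3(BJ)/ma-def2-SVP (with p functions on hydrogen), a conductor-like polarizable continuum model of water; a barrier is measured from the complex of the two partners; the geometries were optimised in that medium too. The climb to the saddle point comes out as an 18.6 kcal/mol barrier in electronic energy above the complex of the two partners at ωB97M-V/def2-TZVP//B3LYP-D3(BJ)/ma-def2-SVP (with p functions on hydrogen) in a conductor-like polarizable continuum model of water. What does it cost to bend each partner into shape? The 44.6 kcal/mol of electronic energy to distort partner A, the 11.6 kcal/mol of electronic energy to distort partner B and the electronic interaction energy of -43.8 kcal/mol between them add up to the barrier of 12.4 kcal/mol in electronic energy above the separated molecules at B3LYP-D3(BJ)/ma-def2-SVP (with p functions on hydrogen) in a conductor-like polarizable continuum model of water. And where does the step end? The path closes with a 6.2 kcal/mol reaction energy in electronic energy between the minima at the two ends of the path at ωB97M-V/def2-TZVP//B3LYP-D3(BJ)/ma-def2-SVP (with p functions on hydrogen) in a conductor-like polarizable continuum model of water.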